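Let us put on the board what the forecaster had in front of it: the structures, the list of bonds that change, the level and the medium, and no number of the calculation at all. Here is the step as drawn: `C[N:5](C)[C:1](O)(O)[CH:7]=[CH2:8]>>C[N:5](C)[C@@H:7]1[CH2:8][C:1]1(O)O`. We read it slowly. C1 carries two hydroxyl groups and the dimethylamino nitrogen N5, and it is joined to C7, which is double-bonded to the methylene end C8. On the right of the arrow N5 is bonded to C7, the two methyl groups are still on N5, and C1, C7 and C8 make a three-membered ring with both hydroxyl groups on C1. So two bonds form, C1-C8 and N5-C7, one bond breaks, C1-N5, and C7-C8 drops to a single bond, all in the same step.

The forecaster reasoned that the nitrogen would have to pass through a bridged arrangement, partly bonded to both C1 and C7. It thought that three bonding changes coordinated in one geometry would be costly by nature. The forecaster judged that the hydroxyl groups and the nitrogen lone pair would help only modestly, and it guessed a barrier typical of neutral migrations that close a ring in the same motion. The forecaster expected C1-C8 to be still stretched at the saddle point, because the ring should complete only near the end. It expected N5-C7 to be the shorter of the two, since the nitrogen should already be deep in its bridging. The forecaster concluded that the transition state would be late, given that substantially formed bridge.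

We leave all that on the left of the board and open a new column for the calculation. We need one convention on the board: barriers are counted from the minimum at the reactant end of the path; unless something else is named they are given in electronic energy, in the gas phase, at M06-2X/def2-TZVP//B3LYP-D3(BJ)/def2-SVP. How high, then, is the climb? With the saddle point and the minima on both sides kept as optimised at B3LYP-D3(BJ)/def2-SVP, the barrier in electronic energy above the minimum at the reactant end of the path in the gas phase comes to 82.8 kcal/mol at B3LYP-D3(BJ)/def2-SVP, 89.5 kcal/mol at ωB97M-V/def2-TZVP and 90.6 kcal/mol at M06-2X/def2-TZVP. The blind forecast of 48.0 kcal/mol for the barrier in electronic energy above the minimum at the reactant end of the path at M06-2X/def2-TZVP//B3LYP-D3(BJ)/def2-SVP in the gas phase was 42.6 kcal/mol too low. The step as a whole comes with a 17.1 kcal/mol reaction energy in electronic energy between the minima at the two ends of the path at M06-2X/def2-TZVP//B3LYP-D3(BJ)/def2-SVP in the gas phase.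

We turn now to the saddle point and take its bonds one at a time. For the ring bond the calculation has C1-C8 at 1.51 Å at the product end of the path and C1-C8 at 2.39 Å at the transition state. The forecast of 2.15 Å for C1-C8 was 0.24 Å too short. The new bond to nitrogen comes out with N5-C7 at 1.43 Å at the product end of the path and N5-C7 at 1.70 Å at the transition state. On the nitrogen distance, the forecast of 2.05 Å for N5-C7 was 0.35 Å too long. The remaining bond in play has C1-N5 at 1.46 Å at the reactant end of the path and C1-N5 at 2.20 Å at the transition state. C1-N5 at the transition state, 2.20 Å, is longer than N5-C7, 1.70 Å.

Lengths of different bonds are hard to set side by side on a board, so we want a common scale. Here it is: the bond orders are of Wiberg's kind, in the IAO basis and the charges are IAO charges, at B3LYP-D3(BJ)/def2-SVP. The saddle point carries C1-C8 with a bond order of 0.17 at the transition state, N5-C7 with a bond order of 0.59 and C1-N5 with a bond order of 0.26. Between the two alkene carbons the optimised structure has C7-C8 with a bond order of 1.30. We also write down the charges on those two carbons, a charge of -0.16 e on C7 at the reactant end of the path and a charge of -0.04 e on C7 at the transition state. The methylene end has a charge of -0.29 e on C8 at the reactant end of the path and a charge of -0.55 e on C8 at the transition state.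

Now we stand back and ask how much of its journey each of the three bonds has made. C1-C8 has covered 18% of the way to its product bond order, N5-C7 has covered 56% of the way to its product bond order, and C1-N5 has covered 77% of the way to its product bond order. The three forming and breaking bonds have made 50% of their change in bond order on average, with a synchronicity of 0.68 at the transition state. Along the path the bonds change in one stage. As for the character of the saddle point, the blind forecast that the transition state would be late does not hold: the saddle point is central.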